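`[CH3:7][OH:4].C/[N:3]=[CH:9]/c1cccc(OC(F)(F)F)c1`

H7-C9, H4-N3, H7-C7 and O4-H4 are the bonds to make and break in `[CH3:7][OH:4].C/[N:3]=[CH:9]/c1cccc(OC(F)(F)F)c1>>[CH2:7]=[O:4].C[NH:3][CH2:9]c1cccc(OC(F)(F)F)c1`. The step drawn here, read from left to right, is an uncatalysed transfer of two hydrogens from an alcohol to an imine.

The alcohol is methanol, with one carbon, C7, joined to the oxygen O4. C7 carries three hydrogens, and one of them is named H7. O4 carries one hydrogen, H4. The other two hydrogens on C7 stand on no list of changing bonds: they stay on C7 from left to right.

The second molecule is the imine, with its double bond between N3 and C9. N3 bears a methyl group and, as drawn, has no hydrogen. C9 bears one hydrogen and a benzene ring. That six-membered ring carries a trifluoromethoxy group, attached through its oxygen, at the meta position relative to C9. The methyl group, the ring and the trifluoromethoxy group appear unchanged on both sides of the arrow. All the species are neutral as drawn, with no formal charges.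

The alcohol gives up two hydrogens from two different atoms, and the imine takes them at the two atoms of its double bond. H7-C7 breaks and H7-C9 forms, so H7 is bonded to carbon on both sides of the arrow. O4-H4 breaks and H4-N3 forms, so H4 is bonded to oxygen on the left and to nitrogen on the right. C7-O4 rises to a double bond. C9-N3 drops to a single bond.

New on the right are formaldehyde, in which C7 bears two hydrogens and a double bond to O4, and a secondary amine, in which N3 bears a hydrogen and C9 is a methylene carbon on the ring.

Counted from the separated molecules; in this class two molecules meet at the saddle point; all at B3LYP-D3(BJ)/def2-SVP, geometries and harmonic frequencies too, as ideal gases at 298.15 K and 1 atm each. From electronic to Gibbs free energy a barrier adds three changes: zero-point energy, thermal enthalpy, and entropy times minus the temperature. In electronic energy 21.4 kcal/mol, in free energy 31.5 kcal/mol: this reaction's correction comes to +10.1 kcal/mol. Two molecules become one unit at the saddle point, so free motion turns into vibration: the entropy term alone comes to +12.4 kcal/mol. Over 76 counted reactions of the class: a median of +10.6 kcal/mol, +10.0 kcal/mol to +12.3 kcal/mol for four in five; here it lies inside that range. Among these reactions a correction of +10.6 kcal/mol brought the electronic barrier to the one in free energy, within a margin of 1.7 kcal/mol, in at least four cases in five. 21.4 kcal/mol plus 10.6 kcal/mol makes 32.0 kcal/mol; computed: 31.5 kcal/mol; the gap, 0.5 kcal/mol, lies inside the margin. With the geometries unchanged, a better level, ωB97M-V/def2-TZVP, gives this step an electronic barrier of 32.0 kcal/mol.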